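`CC(=O)[C:3]#[N+:6][O-:7].O=C/[CH:4]=[CH:1]/c1ccco1`

Bonds to make here: C3-C1 and O7-C4, in this reaction: `CC(=O)[C:3]#[N+:6][O-:7].O=C/[CH:4]=[CH:1]/c1ccco1>>CC(=O)[C:3]1=[N:6][O:7][C@@H:4](C=O)[C@@H:1]1c1ccco1`. As drawn, from left to right, this step is a 1,3-dipolar cycloaddition of a nitrile oxide to an alkene.

On the left stands `CC(=O)[C:3]#[N+:6][O-:7]`, the nitrile oxide. C3 is triple-bonded to N6, N6 carries the formal plus charge, and O7, bonded to N6, carries the formal minus charge. The other neighbour of C3 is the ketone carbon of an acetyl group.

The second molecule on the left is `O=C/[CH:4]=[CH:1]/c1ccco1`, an unsaturated aldehyde with its double bond between C1 and C4. C4 bears the formyl group and one hydrogen. C1 bears one hydrogen and a furan ring, attached through the ring carbon next to the furan oxygen. The formyl group and the furan ring are drawn trans across C1-C4.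

On the right stands one molecule, `CC(=O)[C:3]1=[N:6][O:7][C@@H:4](C=O)[C@@H:1]1c1ccco1`, an isoxazoline: a five-membered ring running C3, N6, O7, C4, C1 and back to C3. No bond breaks outright. C1-C4 drops to a single bond, and C3-N6, triple in the nitrile oxide, is a double bond in the ring. The formal charges on N6 and O7 are gone from the drawing.

In the ring, C3 carries the acetyl group, C4 carries the formyl group and a hydrogen, and C1 carries the furan ring and a hydrogen. C4 and C1 are both stereocentres, each drawn with a defined configuration.

The comparison is of electronic energies in the gas phase; reaction energies are differences between the separate, relaxed molecules of the two sides; the two levels differ in how the energy is computed, not in the structures: the geometries are those of B3LYP-D3(BJ)/def2-SVP. For this step the calculation gives a reaction energy of -39.8 kcal/mol at M06-2X/def2-TZVP and of -44.8 kcal/mol at ωB97M-V/def2-TZVP; the shift is -5.0 kcal/mol. In this class, with 1,539 steps counted, the median shift is -4.3 kcal/mol and eight of ten fall between -5.1 kcal/mol and -3.3 kcal/mol; this step is among those counted and lies inside that span. As to a further step of the class, take 4.3 kcal/mol off its reaction energy at M06-2X/def2-TZVP to estimate the one at ωB97M-V/def2-TZVP, allowing 1.0 kcal/mol (how far that span reaches from its median); that margin is on the change of level alone. Applied to this step, the rule turns -39.8 kcal/mol into -44.1 kcal/mol (less 4.3 kcal/mol), where ωB97M-V/def2-TZVP gives -44.8 kcal/mol, 0.7 kcal/mol away, inside the margin.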